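Read from left to right, the drawing `C/[N+:7]([O-:1])=[CH:8]/c1ccccc1F.FC(F)C[C:9]#[CH:6]>>C[N:7]1[O:1][C:9](CC(F)F)=[CH:6][C@@H:8]1c1ccccc1F` sets a methyl group on N7, which carries a formal positive charge, while O1 beside it carries a formal negative one. C8 bears an ortho-fluorophenyl group and one hydrogen. On the other partner, C9 bears a difluoroethyl chain and C6 bears one hydrogen. As drawn, from left to right, this step is a 1,3-dipolar cycloaddition of a nitrone to an alkyne. The new bonds are C8-C6 and O1-C9, and C8-N7 drops to a single bond. The product is a five-membered ring of O1, N7, C8, C6 and C9, with a double bond between C9 and C6.

From these structures the forecaster reasoned that conjugation of the aryl group with the carbon-nitrogen double bond would slightly stabilise the nitrone. The forecaster judged that the difluoroethyl chain would withdraw inductively through its methylene and would narrow the dominant orbital gap a little. The forecaster argued that a triple bond should react somewhat less readily toward a nitrone than a comparably substituted double bond. It concluded that the stiffer pi system of the alkyne would weigh on the barrier. The forecaster reasoned that a weak alkyne pi bond and the carbon-nitrogen pi bond would be traded for two new sigma bonds. It expected a gain beyond that of an alkene cycloaddition. It thought the ring itself would cost little.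

For what comes next, unless the sentence names something else, read every energy as electronic energy at ωB97M-V/def2-TZVP on geometries from B3LYP-D3(BJ)/def2-SVP in the gas phase and every barrier as measured from the separated molecules. Here the climb comes to a 12.9 kcal/mol barrier at ωB97M-V/def2-TZVP//B3LYP-D3(BJ)/def2-SVP in the gas phase, in electronic energy, above the separated molecules. On the height of that climb, the blind forecast of 17.0 kcal/mol for the barrier in electronic energy above the separated molecules at ωB97M-V/def2-TZVP//B3LYP-D3(BJ)/def2-SVP in the gas phase proved 4.1 kcal/mol too high.

The separated molecules are one possible zero, and the complex of the two partners is another. Counted the other way, the same saddle point carries a 19.5 kcal/mol barrier at ωB97M-V/def2-TZVP//B3LYP-D3(BJ)/def2-SVP in the gas phase, in electronic energy, above the complex of the two partners. Counted from the complex of the two partners the barrier in electronic energy at B3LYP-D3(BJ)/def2-SVP in the gas phase is 9.8 kcal/mol higher than counted from the separated molecules. The depth of the complex is no sharp number here: in a double-zeta basis close partners borrow each other's basis functions, and that lowers both the complex and the transition state by a few kcal/mol against the separated molecules.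

What does the choice of method do to this one saddle point? One set of structures, the saddle point and the minima on both sides as optimised at B3LYP-D3(BJ)/def2-SVP, gives a barrier in electronic energy above the separated molecules in the gas phase of 8.5 kcal/mol at B3LYP-D3(BJ)/def2-SVP, 12.8 kcal/mol at M06-2X/6-311+G(d,p), 15.1 kcal/mol at M06-2X/def2-TZVP, 14.1 kcal/mol at ωB97X-D/6-311+G(d,p) and 12.9 kcal/mol at ωB97M-V/def2-TZVP. Taking the shifts in turn, from B3LYP-D3(BJ)/def2-SVP to M06-2X/6-311+G(d,p)//B3LYP-D3(BJ)/def2-SVP the barrier, counted from the separated molecules, rises by 4.3 kcal/mol; both barriers are in electronic energy in the gas phase. In the same comparison, from B3LYP-D3(BJ)/def2-SVP to M06-2X/def2-TZVP//B3LYP-D3(BJ)/def2-SVP the barrier, counted from the separated molecules, rises by 6.6 kcal/mol; both barriers are in electronic energy in the gas phase. The third shift is of the same kind: from B3LYP-D3(BJ)/def2-SVP to ωB97X-D/6-311+G(d,p)//B3LYP-D3(BJ)/def2-SVP the barrier, counted from the separated molecules, rises by 5.6 kcal/mol; both barriers are in electronic energy in the gas phase.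

Continuum media come last. The barrier, counted from the separated molecules, rises by 4.2 kcal/mol on the way from the gas phase into a conductor-like polarizable continuum model of acetonitrile, at B3LYP-D3(BJ)/def2-SVP, in electronic energy, and the barrier, counted from the separated molecules, rises by 3.9 kcal/mol on the way from the gas phase into the SMD (solvation model based on density) continuum model of acetonitrile, at B3LYP-D3(BJ)/def2-SVP, in electronic energy. For the second medium, the barrier, counted from the separated molecules, rises by 2.3 kcal/mol on the way from the gas phase into a conductor-like polarizable continuum model of toluene, at B3LYP-D3(BJ)/def2-SVP, in electronic energy, and the barrier, counted from the separated molecules, rises by 2.6 kcal/mol on the way from the gas phase into the SMD (solvation model based on density) continuum model of toluene, at B3LYP-D3(BJ)/def2-SVP, in electronic energy.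

The step leads to the product. The path ends with a reaction energy of -42.4 kcal/mol at ωB97M-V/def2-TZVP//B3LYP-D3(BJ)/def2-SVP in the gas phase, in electronic energy, between the minima at the two ends of the path. The geometry's own level returns a reaction energy of -36.3 kcal/mol at B3LYP-D3(BJ)/def2-SVP in the gas phase, in electronic energy, between the minima at the two ends of the path. The calculation also yields a reaction energy of -49.7 kcal/mol at ωB97M-V/def2-TZVP//B3LYP-D3(BJ)/def2-SVP in the gas phase, in electronic energy, between the separate, relaxed molecules of the two sides. The blind forecast of -40.0 kcal/mol for the reaction energy in electronic energy between the separate, relaxed molecules of the two sides at ωB97M-V/def2-TZVP//B3LYP-D3(BJ)/def2-SVP in the gas phase proved 9.7 kcal/mol too high.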